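Student: How close can somebody come to the transition state of this rearrangement who sees nothing but the drawn structures?

Let us begin with what the forecaster had in front of it. It had the reactant `C1CC1/[CH:6]=[CH:9]/[O:5][CH2:7][CH:3]=[CH2:1]`, the product `C1CC1[C@H:6]([CH2:1][CH:3]=[CH2:7])[CH:9]=[O:5]`, and the list of bonds that change. No energy, no distance and no bond order from the calculation was available to it. From the drawing anyone can read the skeleton of the event. C6 carries a cyclopropyl group and is double-bonded to C9, which is attached to O5. O5 is linked through the methylene C7 to C3, and C3 is double-bonded to the terminal C1. In the product C6-C1 is a new bond and O5-C7 is lost. C9-O5 rises to a double bond, giving an aldehyde, and C7-C3 rises to a double bond, giving a terminal alkene. C6-C9 drops to a single bond, and C3-C1 drops to a single bond as well. The reacting atoms form a ring of six atoms at the transition state, in a chair shape.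

Now the reasoning toward the guesses. The forecaster reasoned that no charged intermediate would appear, so that the barrier should come from the loss of conjugation and the cost of assembling the cyclic array, offset in part by the strength of the new carbon-carbon bond. The forecaster thought that the cyclopropyl group on C6 might donate some electron density, and it thought that this would be partly cancelled by the space the group takes at the bond-forming end. It therefore expected a barrier close to that of an ether without the substituent. For the geometry, the forecaster pictured a somewhat dissociative transition state, in which the carbon-oxygen bond would be considerably stretched while the carbon-carbon bond would still be unformed. The forecaster argued that the carbon-carbon distance might be lengthened slightly by the cyclopropyl group. With the electronic reorganisation expected to be about midway, the forecaster concluded that the transition state should be central.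

Turn to the optimised saddle point, which has a single imaginary frequency of 412i cm-1. Start with the new carbon-carbon contact: the structure shows a C6-C1 distance of 2.37 Å at the transition state, and the same bond has a C6-C1 distance of 1.54 Å at the product end of the path. The blind forecast of 2.28 Å for C6-C1 at the transition state was 0.09 Å too short, which counts as a hit. The carbon-oxygen bond starts from an O5-C7 distance of 1.42 Å at the reactant end of the path and stands at an O5-C7 distance of 1.94 Å at the transition state. On this second length, the forecast of 1.92 Å for O5-C7 was 0.02 Å too short, which counts as a hit.

The height of the climb needs a convention: the level is ωB97M-V/def2-TZVP//B3LYP-D3(BJ)/def2-SVP in the gas phase and the energies are given in free energy (harmonic, 1 atm), unless something else is named; a barrier is counted from the minimum at the reactant end of the path. The calculation arrives at a barrier in free energy (harmonic, 1 atm) above the minimum at the reactant end of the path at ωB97M-V/def2-TZVP//B3LYP-D3(BJ)/def2-SVP in the gas phase that comes to 30.8 kcal/mol. The blind forecast of 28.0 kcal/mol for the barrier in free energy (harmonic, 1 atm) above the minimum at the reactant end of the path at ωB97M-V/def2-TZVP//B3LYP-D3(BJ)/def2-SVP in the gas phase was 2.8 kcal/mol too low. The step as a whole has a reaction energy in free energy (harmonic, 1 atm) between the minima at the two ends of the path at ωB97M-V/def2-TZVP//B3LYP-D3(BJ)/def2-SVP in the gas phase that comes to -18.2 kcal/mol.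

What remains is how far the bonds have come at the saddle point. For this, bond orders are Wiberg bond orders in the IAO basis and charges are IAO charges, at B3LYP-D3(BJ)/def2-SVP. The analysis finds a C6-C1 bond order of 0.29 at the transition state and an O5-C7 bond order of 0.42. In terms of progress, C6-C1 has covered 30% of the way to its product bond order, while O5-C7 has covered 55% of the way to its product bond order. Across the pair, the two forming and breaking bonds have made 43% of their change in bond order on average. As for the position of the saddle point along the path, the blind forecast that the transition state would be central holds: this is a central transition state.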